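How high is the barrier when these two molecules join? I write the step down as drawn: `[C@H](C)(c1ccc(N)cc1)N1C(C(N(C(=O)[CH2:1])CCC)=C(C)C[C@@H]1c1ccccc1)=O.[CH:3](C(OC)=O)=[CH2:8]>>N(C(=O)[CH2:1][CH2:8][CH:3]C(=O)OC)(C1C(=O)N([C@@H](C)c2ccc(cc2)N)[C@@H](c2ccccc2)CC=1C)CCC`. I take the left side atom by atom. The substrate carries its unpaired electron on C1, a methylene carbon bonded to an amide carbonyl. The nitrogen of that amide bears a propyl group and a ring carbon. The methyl acrylate has two alkene carbons: C8 is the terminal methylene, and C3 bears the ester group. The step is an attack of a carbon radical on an alkene with an acceptor group. Does the new bond reach the carbon with the ester group? It does not. It reaches C8. So C1-C8 forms, and no drawn bond breaks. C8-C3 becomes a single bond. In the product the unpaired electron sits on C3, right beside the ester group. I have the bonds. Now the geometry: how far apart are C1 and C8 at the transition state, and how much has C8-C3 stretched there? The computation returns a C1-C8 length of 2.25 Å in the transition state, with C8-C3 at 1.35 Å at the saddle. I need the outer pictures for comparison. For the alkene bond I note C8-C3 at 1.33 Å at the path's reactant end and C8-C3 at 1.49 Å at the product end. For the new bond I note C1-C8 at 1.54 Å in the path's last minimum. Now I turn to energy, and I fix one convention: barriers start from the complex of both partners, as gas-phase free energy (298 K and 1 atm, low modes after Grimme). A neural network potential named OrbMol v2 produced energies and structures. The two partners face a barrier that comes to 7.6 kcal/mol. Where does the step finish? I write down a reaction energy that comes to -21.4 kcal/mol from start to end of the path. The start is one located arrangement of the partners, in one conformer, which need not be the lowest. The potential approximates ωB97M-V in def2-TZVPD.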